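The moving part in each case is the carbon-nitrogen bond that joins a carbonyl group to a nitrogen bearing one hydrogen and one aromatic ring. In `[nH]1c2cc[c:6]([NH:3][C:1]([c:4]3cc(c(cc3)F)Cl)=[O:2])nc2cc1`, compound P, that bond is C1-N3, and in `C1(N(C[CH2:11][CH2:13][C:10]([NH:8][c:9]2c(Cl)cc(Cl)cc2)=[O:12])C(c2ccccc12)=O)=O`, compound Q, it is C10-N8. In each the step is a rotation around the bond from carbon to nitrogen of an N-aryl amide. At the axis itself the drawings share this pattern: a carbonyl carbon with its oxygen, and an amide nitrogen with its hydrogen and its aromatic carbon. The energies and structures are those of OrbMol v2, which is a neural network potential. The differences begin at the next atoms. C1 carries C4 of a benzene ring, with fluorine para to C4 and chlorine on the adjacent ring carbon, whereas C10 carries C13, a methylene carbon in a saturated chain. That chain runs through C11 and a further methylene carbon to the imide nitrogen of a phthalimide group. On the nitrogen side, C6 belongs to a pyridine ring fused to a pyrrole ring and stands beside the pyridine nitrogen, whereas C9 belongs to a benzene ring with chlorine atoms ortho and para to N8. The carbonyl oxygen serves as the reference in each case, and the hydrogen and the aromatic carbon on nitrogen are followed relative to it.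

C6 and H3 of compound P trade places: C6 is on the side of O2 in the first minimum, H3 in the second minimum. Numbers mean gas-phase electronic energy, measured from the first minimum. The motion passes through a saddle point 14.2 kcal/mol above the start for compound P. Each barrier comes from one starting conformer only. The second minimum of compound P sits 4.1 kcal/mol above the first. C1-N3 of compound P reads 1.44 Å in the transition structure, against 1.36 Å in the first minimum and 1.37 Å in the second minimum. N3-C6 of compound P turns as well on the way, and a turn about C1-C4 of compound P comes with the motion.

C9 and H8 of compound Q trade places: C9 is on the side of O12 in the first minimum, H8 in the second minimum. In the first minimum the torsion O12-C10-N8-H8 of compound Q is about -175°, at the transition state 58°, in the second minimum about 10°. The torsion O12-C10-N8-C9 of compound Q moves from about -5° through -66° at the saddle point to about 180°. At the saddle point both groups on N8 of compound Q lean toward O12, one on each face of the carbonyl plane. OrbMol v2 aims to copy ωB97M-V with def2-TZVPD. In the first minimum C10-N8 of compound Q is 1.37 Å, at the transition state 1.46 Å, in the second minimum 1.37 Å. The total of the bond angles around N8 of compound Q reads about 335° at the transition state, against 359° in the first minimum and 359° in the second minimum. C10-O12 of compound Q moves from 1.21 Å through 1.20 Å at the transition state to 1.22 Å. In the first minimum the torsion O12-C10-C13-C11 of compound Q is about 45°, at the transition state -5°, in the second minimum about 15°. A turn about C10-C13 of compound Q comes with the motion, and N8-C9 of compound Q turns as well on the way. The energy profile carries a climb of 19.4 kcal/mol to the saddle point for compound Q and 12.5 kcal/mol for the reverse step of compound Q. Each molecule has a single located transition state here, and more may exist. The step of compound Q ends 6.9 kcal/mol above its start. The barrier of compound Q is 5.2 kcal/mol higher than that of compound P. The comparison spans an aromatic ring on C1 against a saturated chain on C10, and a fused ring system on N3 against a chlorinated benzene ring on N8. The molecules differ in more than the groups beside the axis.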